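`Fc1c(F)c(F)c([C@@H:2]2[CH:6]=[CH:4][CH2:7]2)c(F)c1F>>Fc1c(F)c(F)c(/[CH:2]=[CH:6]/[CH:4]=[CH2:7])c(F)c1F`

`NC(=O)[C@@H:2]1[CH:6]=[CH:4][CH2:7]1>>NC(=O)/[CH:2]=[CH:6]/[CH:4]=[CH2:7]`

Taken from left to right as drawn, the one reaction is an electrocyclic ring opening of a cyclobutene and so is the other.

The pentafluorophenyl member and the carbamoyl member share the same four reacting carbons, C2, C6, C4 and C7, and the same bond changes among them. On the left-hand side of each reaction stands a four-membered ring: C2 is joined to C6 and to C7, C6 and C4 share the ring's double bond, and C4 is joined to C7, the ring's methylene carbon. On the right-hand side stands an open-chain diene, with C2 at the substituted end and C7 as the methylene end. Reading the two sides against each other, C2-C7 breaks, so the ring is open. C2-C6 rises to a double bond and C4-C7 rises to a double bond, while C6-C4 drops to a single bond.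

The one thing changed from member to member is the group on C2. In the pentafluorophenyl member it is a benzene ring joined to C2 through one ring carbon, with a fluorine on each of the other five. In the carbamoyl member it is a carbonyl carbon joined to C2, bearing the oxygen and an amino group. On both sides, the group sits directly on C2, an atom whose bonds change. On the left-hand side, C2 is one end of the breaking bond C2-C7. On the right-hand side, C2 is one end of the new double bond C2-C6.

Structures are not part of the comparison: reactants and products are the gas-phase ones in both media; a reaction energy is, for both members, the difference between the reactant and the product, each at its lowest located minimum, left-hand side subtracted from right-hand side; two reaction energies within 1.0 kcal/mol of each other are too close to call; otherwise the more negative one is named as the lower; the level B3LYP-D3(BJ)/def2-SVP and electronic energy are common to the four reaction energies.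

In the gas phase, -17.0 kcal/mol is computed as the reaction energy of the pentafluorophenyl member, -15.3 kcal/mol as that of the carbamoyl member; the two differ by 1.7 kcal/mol, with the pentafluorophenyl member the lower.

The pentafluorophenyl member has a reaction energy of -17.2 kcal/mol in a conductor-like polarizable continuum model of acetonitrile, the carbamoyl member one of -16.7 kcal/mol: a difference of 0.5 kcal/mol, too close to call.

On paper, the carbamoyl member's reaction forwards and the pentafluorophenyl member's backwards add up to an exchange, whose energy is the carbamoyl member's reaction energy less the pentafluorophenyl member's.

The shifts from the gas phase to the conductor-like model of acetonitrile are -0.2 kcal/mol (the pentafluorophenyl member) and -1.4 kcal/mol (the carbamoyl member); that takes the difference from +1.7 kcal/mol to +0.5 kcal/mol: a change of 1.2 kcal/mol.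

For this class the count runs over 177 pairs, which draw on 120 reactions: a reaction energy shifts by 0.6 kcal/mol in the median, a difference by 0.3 kcal/mol (sizes only); eight in ten differences change by 0.7 kcal/mol at most; ranking is possible in the gas phase for 114 pairs: in the conductor-like model of acetonitrile the ranking comes out the same in 107, opposite in none, too close to call in 7; this pair is part of that count.

On a further pair from this class, the difference in the conductor-like model of acetonitrile can be put equal to the one in the gas phase, a rule that is off by 0.7 kcal/mol or less eight times out of ten; in 107 of the 114 ranked pairs the lower member stays the same; one reaction energy alone shifts by 0.6 kcal/mol in the median, at least double the 0.3 kcal/mol of a difference; the counts compare one setting with the other and give no verdict on the continuum model.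

For this pair the rule is off by 1.2 kcal/mol, a miss outside the 0.7 kcal/mol that covers eight pairs in ten; the pentafluorophenyl member lies lower in the gas phase, while in the conductor-like model of acetonitrile no lower member can be named.

How often such an estimate holds was counted on some computed cases of the class; for further cases it may hold less often.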